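A: From `C1COC([C:6](=[O:8])/[CH:2]=[CH:9]\[O:1][SiH3:3])O1>>C1COC(/[C:6]([O:8][SiH3:3])=[CH:2]/[CH:9]=[O:1])O1` alone, the forecaster reasoned that the silyl group should travel from O1 to O8 across the carbon chain.

B: Give me the class of the step.

A: The step drawn here, read from left to right, is a 1,5-shift of a silyl group between the two oxygens of a silyl enol ether of a 1,3-dicarbonyl compound.

B: Walk me through the drawing. Where does silicon start, and what has to change?

A: In the reactant, Si3 sits on O1, the oxygen on C9, and O8 is the carbonyl oxygen on C6. The chain C9, C2, C6 lies between the two oxygens, and a five-membered ring holding two oxygens hangs on C6. O8-Si3 forms and O1-Si3 breaks. As drawn, O8-C6 drops to a single bond and C9-O1 rises to a double bond. In the chain, C6-C2 rises to a double bond and C2-C9 drops to a single bond.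

B: How did the forecaster get silicon across?

A: It reasoned that the C2-C9 double bond would keep O1 and C6 on the same side and would bring O8 close to silicon. The forecaster pictured a transition state with silicon bound to both oxygens at once. It thought that silicon would tolerate that arrangement well.

B: Where on the path did it place that structure?

A: The forecaster assumed that the ring on C6 would favour neither end. It concluded that the two oxygens should be of similar basicity and that the transition state should be central.

B: What distances went with that picture?

A: Both silicon-oxygen distances were expected to be stretched beyond a normal single bond. The breaking one should be a little shorter than the forming one.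

B: And the cost of the move?

A: The forecaster judged that this transfer should be facile. It expected the barrier to stay well below the cost of a dissociative path.

B: Now the calculation. What are the two ends like?

A: The computed path runs from O1-Si3 at 1.72 Å at the reactant end of the path to O8-Si3 at 1.72 Å at the product end of the path. Along the path the bonds change in one stage.

B: And the saddle point itself?

A: The optimised structure has a single imaginary frequency of 252i cm-1. On the O8 side it shows O8-Si3 at 1.92 Å at the transition state. The forecast of 1.98 Å for O8-Si3 was 0.06 Å too long, which counts as a hit.

B: The bond to O1?

A: In the same structure the calculation has O1-Si3 at 1.91 Å. The forecast of 1.92 Å for O1-Si3 was 0.01 Å too long, which counts as a hit. Turning to the motion across the saddle, of the stretching of the two forming and breaking bonds in the imaginary mode, O8-Si3 makes up 47%, and of the stretching of the two forming and breaking bonds in the imaginary mode, O1-Si3 makes up 53%.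

B: What do the bond orders add?

A: The bond orders are of Wiberg's kind, in the IAO basis and the charges are IAO charges, at B3LYP-D3(BJ)/def2-SVP. Around silicon the saddle point has an O8-Si3 bond order of 0.46 at the transition state and an O1-Si3 bond order of 0.47. The chain shows a C6-C2 bond order of 1.35 and a C2-C9 bond order of 1.39. The two carbon-oxygen bonds stand at an O8-C6 bond order of 1.39 and a C9-O1 bond order of 1.43.

B: How far has each silicon bond come?

A: O8-Si3 has covered 58% of the way to its product bond order. For the other bond, O1-Si3 has covered 39% of the way to its product bond order. On average the two forming and breaking bonds stand at 49% of their change in bond order, and the structure has a synchronicity of 0.80 at the transition state. The blind forecast that the transition state would be central holds: this is a central transition state.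

B: What happens to the charges on the three atoms of the bridge?

A: Silicon's old partner goes from O1 with a charge of -0.51 e at the reactant end of the path to O1 with a charge of -0.45 e at the transition state. Its new partner goes from O8 with a charge of -0.45 e at the reactant end of the path to O8 with a charge of -0.47 e at the transition state. The bridge itself has Si3 with a charge of 0.86 e at the reactant end of the path and Si3 with a charge of 0.84 e at the transition state.

B: That leaves the energies.

A: What follows is electronic energy at ωB97M-V/def2-TZVP on geometries from B3LYP-D3(BJ)/def2-SVP in the gas phase wherever nothing else is named, with each barrier counted from the reactant at its lowest located minimum. The overall step comes with a reaction energy in electronic energy between the separate, relaxed molecules of the two sides at ωB97M-V/def2-TZVP//B3LYP-D3(BJ)/def2-SVP in the gas phase that comes to -0.4 kcal/mol.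

B: And how high is the climb?

A: The step carries a barrier of 4.7 kcal/mol in electronic energy above the reactant at its lowest located minimum at ωB97M-V/def2-TZVP//B3LYP-D3(BJ)/def2-SVP in the gas phase. The blind forecast of 19.0 kcal/mol for the barrier in electronic energy above the reactant at its lowest located minimum at ωB97M-V/def2-TZVP//B3LYP-D3(BJ)/def2-SVP in the gas phase was 14.3 kcal/mol too high.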